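The bonds to be made and broken can be read off the labels in `CC(=O)Oc1cccc([C:6]#[N+:4][S-:2])c1.Br[C:5]#[CH:7]>>CC(=O)Oc1cccc(-[c:6]2[n:4][s:2][cH:7][c:5]2Br)c1`. As drawn, from left to right, this step is a 1,3-dipolar cycloaddition of a nitrile sulfide to an alkyne. Two bonds have to be made, C6-C5 and S2-C7, and no bond has to be broken outright. The triple bonds C6-N4 and C5-C7 remain as connections between the same atoms, and each ends up inside a ring, where it is no triple bond.

One molecule, `CC(=O)Oc1cccc([C:6]#[N+:4][S-:2])c1`, is a benzene ring with two groups in a meta relationship. An acetate ester group is attached to the ring through oxygen, and it takes no part in the bond changes. The other group is the chain of C6, N4 and S2. C6 is bonded to the benzene ring and joined by a triple bond to N4, which has a formal positive charge. S2 stands at the end of the chain, has a formal negative charge and is attached to N4 alone. The two ends of the chain are therefore C6, bearing the aryl group, and S2, bearing nothing beyond N4.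

The other molecule, `[CH:7]#[C:5]Br`, is bromoacetylene: two carbons joined by a triple bond, with bromine on C5 and hydrogen on C7. As drawn, C6 pairs with the bromine-bearing C5, and S2 pairs with the hydrogen-bearing C7. N4 gains no new partner.

New in the product is a five-membered ring of C6, N4, S2, C7 and C5, in which C6 bears the aryl group, C5 bromine and C7 hydrogen, and no formal charges remain on N4 or S2.

Geometries from B3LYP-D3(BJ)/def2-SVP; on them electronic energies in the gas phase, barriers from the separated molecules. Between M06-2X/def2-TZVP and ωB97M-V/def2-TZVP this step's barrier moves by -2.5 kcal/mol: from 12.7 kcal/mol to 10.2 kcal/mol. That move has a median of -1.8 kcal/mol in its class (298 steps computed alike) and runs from -2.5 kcal/mol to -1.2 kcal/mol in eight of ten: this step lies at the lower edge of that span. A next step of this class computed alike: its barrier at M06-2X/def2-TZVP plus the class's median, give or take 0.7 kcal/mol, is what to expect at ωB97M-V/def2-TZVP: it held in eight of ten or more of these steps. For this step too the sum came within the allowance: 10.9 kcal/mol, 0.7 kcal/mol from its barrier at ωB97M-V/def2-TZVP.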